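`C/[N+:5]([CH2-:4])=[CH:3]/[C:2](C)=[O:7].Cl[C:10]#[CH:8]>>C[N:5]1[CH2:4][CH:8]=[C:10](Cl)[C@@H:3]1[C:2](C)=[O:7]`

`C/[N+:5]([CH2-:4])=[CH:3]/C.Cl[C:10]#[CH:8]>>C[N:5]1[CH2:4][CH:8]=[C:10](Cl)[C@@H:3]1C`

Taken from left to right as drawn, the one reaction is a 1,3-dipolar cycloaddition of an azomethine ylide to an alkyne and so is the other.

What stays the same in both: the partner on the left, an alkyne with chlorine on C10 and hydrogen on C8, and the ylide core, with C4 as a methylene end carrying the formal negative charge, N5 carrying the formal positive charge, and C3 double-bonded to N5. The acetyl member and the methyl member each have two molecules on the left-hand side and one on the right-hand side, a five-membered ring built from N5, C4, C8, C10 and C3. The right-hand side has two bonds that the left-hand side lacks: C3-C10 forms and C4-C8 forms, in both members. No bond is gone outright. C3-N5 drops to a single bond, C10-C8 is a triple bond on the left-hand side and the ring's double bond on the right-hand side, and the formal charges on N5 and C4 are gone. The one group changed is the substituent on C3: the acetyl member has an acetyl group there, joined through its carbonyl carbon C2, which bears O7, and the methyl member has a methyl group. On both sides of each reaction that group sits directly on C3, an atom that gains a new bond.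

The same structures, those optimised in the gas phase, are used in both media; a difference of 1.0 kcal/mol or less is too close to call; above that, the lower reaction energy is the more negative or less positive one; the level B3LYP-D3(BJ)/def2-SVP and electronic energy are common to the four reaction energies; one definition serves both members: right-hand side less left-hand side, taken between the separate, relaxed molecules of the two sides. In the gas phase the reaction energy of the acetyl member is -74.0 kcal/mol and that of the methyl member -92.1 kcal/mol: a difference of 18.1 kcal/mol, and the methyl member lies lower. The acetyl member has a reaction energy of -71.3 kcal/mol in a conductor-like polarizable continuum model of toluene, the methyl member one of -90.8 kcal/mol, so that the methyl member lies 19.5 kcal/mol lower. The difference, the methyl member's reaction energy less the acetyl member's, is itself a reaction energy: that of a formal exchange, the methyl member's reaction run forwards and the acetyl member's run backwards. From the gas phase to the conductor-like model of toluene, +2.7 kcal/mol is the shift of the acetyl member's reaction energy and +1.3 kcal/mol that of the methyl member's; the difference reads -18.1 kcal/mol in the gas phase and -19.5 kcal/mol in the conductor-like model of toluene and so changes by 1.4 kcal/mol. From 374 reactions of this class 545 pairs were formed and counted: 0.4 kcal/mol is the median size of a difference's change, 2.3 kcal/mol that of a reaction energy's shift; in eight pairs out of ten the change is 0.8 kcal/mol or less; of 468 pairs with a lower member in the gas phase, that member is still the lower in the conductor-like model of toluene in 462, the other one in none, and the call is too close in 6; this pair was itself counted. For one more pair from the class, no correction is applied: the difference in the gas phase is taken over in the conductor-like model of toluene, and eight times out of ten that misses by 0.8 kcal/mol or less; in 462 of the 468 ranked pairs the lower member stays the same; for a single reaction energy the median shift is 2.3 kcal/mol, two times the difference's 0.4 kcal/mol or more; the accuracy of the continuum model is not what these counts test. Carried over unchanged, this pair's difference would be off by 1.4 kcal/mol, outside the 0.8 kcal/mol allowed; the methyl member stays the lower member, in the gas phase and in the conductor-like model of toluene.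

How often such an estimate holds was counted on some computed cases of the class; for further cases it may hold less often.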